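`C[c:10]1[n:7][n:3][cH:9][n:6][n:11]1.CN(C)[CH:8]=[CH2:1]`

A methyl group sits on C10 and a hydrogen on C9 of `C[c:10]1[n:7][n:3][cH:9][n:6][n:11]1`, and a dimethylamino group sits on C8 of `CN(C)[CH:8]=[CH2:1]`, whose other alkene carbon, C1, is a methylene end. The reaction as drawn is `C[c:10]1[n:7][n:3][cH:9][n:6][n:11]1.CN(C)[CH:8]=[CH2:1]>>CN(C)[C@@H:8]1[C@H:9]2[N:3]=[N:7][C@:10](C)([N:11]=[N:6]2)[CH2:1]1`. As drawn, from left to right, this step is a Diels-Alder reaction of an azine with an alkene.

The azine is a tetrazine, a six-membered ring of two carbons and four nitrogens. C10 is bonded to N7 and N11, and C9 to N3 and N6, so the two ring carbons are linked on one side through the nitrogen pair N7-N3 and on the other through the nitrogen pair N11-N6. The alkene is an enamine: its nitrogen carries two methyl groups and is bonded directly to C8, which also carries one hydrogen.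

Two carbon-carbon bonds form in this step. C10-C1 is a new bond between the ring carbon bearing the methyl group and the methylene end, and C9-C8 is a new bond between the ring carbon bearing hydrogen and the alkene carbon bearing the dimethylamino group. C1-C8 drops to a single bond. In the ring, each of C10-N7, C10-N11, N3-C9 and N6-C9 drops to a single bond, and each of N7-N3 and N11-N6 rises to a double bond.

The product is bicyclic, with C9 and C10 as bridgeheads joined by three two-atom bridges: two nitrogen-nitrogen double bonds and the saturated two-carbon link through C8 and C1. C10 now bears the methyl group, N7, N11 and C1; C9 bears its hydrogen, N3, N6 and C8.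

Gas phase, electronic energies, barriers from the separated molecules; the geometries come from B3LYP-D3(BJ)/def2-SVP. This step's barrier is 4.1 kcal/mol at B3LYP-D3(BJ)/def2-SVP and 8.2 kcal/mol at B3LYP-D3(BJ)/def2-TZVP: it moves by +4.1 kcal/mol. Eight of ten of the 221 steps of its class computed alike show a move between +3.6 kcal/mol and +5.5 kcal/mol, with a median of +4.3 kcal/mol: this step lies inside that span. A next step of this class computed alike: its barrier at B3LYP-D3(BJ)/def2-SVP plus the class's median, give or take 1.2 kcal/mol, is what to expect at B3LYP-D3(BJ)/def2-TZVP: it held in eight of ten or more of these steps. For this step the sum is 8.4 kcal/mol and the barrier at B3LYP-D3(BJ)/def2-TZVP 8.2 kcal/mol: 0.2 kcal/mol apart, within the allowance.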